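`C[Si](C)(C)[C:5]1=[C:8](C)[CH2:4]S[CH2:1]1>>C[Si](C)(C)[c:5]1[c:8](C)[cH:4]s[cH:1]1.[H][H]`

`C[C:8]1=[C:5](c2cccc(C#N)c2)[CH2:1]S[CH2:4]1>>C[c:8]1[c:5](-c2cccc(C#N)c2)[cH:1]s[cH:4]1.[H][H]`

Taken from left to right as drawn, each of the two reactions is a loss of dihydrogen from a five-membered ring (a 1,4-elimination across the ring).

The trimethylsilyl member and the 3-cyanophenyl member carry the same ring on the left-hand side: five-membered, with sulfur bonded to the methylene carbons C1 and C4, C5 bonded to C1, C8 bonded to C4, a double bond C5-C8, and a methyl group on C8. On the right-hand side of each stands that ring with two hydrogens gone, now a thiophene ring, beside a molecule of dihydrogen. The same bonds change in both reactions. The bonds H1-C1 and C4-H4 break, one at each carbon attached to sulfur. The new bond H1-H4 forms. In the ring, C1-C5 and C8-C4 gain double-bond character, and C5-C8 drops to a single bond. One group differs between the members. The trimethylsilyl member has a trimethylsilyl group on C5, joined through silicon; the 3-cyanophenyl member has a 3-cyanophenyl group on C5, joined through a carbon of the benzene ring, with the cyano group further off, meta to that link. On both sides of each reaction the group sits on C5, an atom of two ring bonds that change, next to C1, the carbon that gives up H1; C4 and H4 lie further off.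

Either member's reaction energy is a difference between the separate, relaxed molecules of the two sides: right-hand side less left-hand side; the four numbers rest on the structures optimised in the gas phase; the reaction energies compared are electronic ones, from the single level B3LYP-D3(BJ)/def2-SVP; a difference of 1.0 kcal/mol or less is too close to call; above that, the lower reaction energy is the more negative or less positive one. Taken in the gas phase, the reaction energy is 14.4 kcal/mol in the trimethylsilyl member's case and 16.0 kcal/mol in the 3-cyanophenyl member's: a difference of 1.6 kcal/mol, and the trimethylsilyl member lies lower. The reaction energies in a conductor-like polarizable continuum model of toluene are 14.7 kcal/mol (the trimethylsilyl member) and 16.3 kcal/mol (the 3-cyanophenyl member); the two differ by 1.6 kcal/mol, with the trimethylsilyl member the lower. Run the 3-cyanophenyl member's reaction forwards and the trimethylsilyl member's backwards, on paper: the energy of that exchange is the 3-cyanophenyl member's reaction energy less the trimethylsilyl member's. Putting the conductor-like model of toluene in place of the gas phase shifts the trimethylsilyl member's reaction energy by +0.3 kcal/mol and the 3-cyanophenyl member's by +0.3 kcal/mol; the difference is +1.6 kcal/mol both times: unchanged to the tenth. For this class the count runs over 247 pairs, which draw on 215 reactions: one reaction energy shifts by 0.6 kcal/mol and a pair's difference by 0.1 kcal/mol (median sizes); in eight pairs out of ten the difference changes by 0.2 kcal/mol at most; a lower member can be named in the gas phase in 97 pairs: in the conductor-like model of toluene the same member is lower in 94, the other in none, and the call is too close in 3; the pairs counted for the class include this pair. For a pair of the class that was not counted, the difference in the gas phase serves as the estimate in the conductor-like model of toluene, to within 0.2 kcal/mol eight times out of ten; the lower member stays the lower in 94 of 97 pairs that can be ranked; one reaction energy alone shifts by 0.6 kcal/mol in the median, at least double the 0.1 kcal/mol of a difference; what is measured is the change of medium, not the error of the continuum model. In this pair the difference is the same to the tenth at both settings, within the rule's 0.2 kcal/mol; the trimethylsilyl member stays the lower member, in the gas phase and in the conductor-like model of toluene.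

How often such an estimate holds was counted on some computed cases of the class; for further cases it may hold less often.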